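`[H]/N=[C:9](\[C:5](N)=[C:8](C)C)[NH:2]C`

Which bonds have to be made and undone between N2, C5, C8 and C9? Read the reaction as drawn: `[H]/N=[C:9](\[C:5](N)=[C:8](C)C)[NH:2]C>>[H]/N=[C:9]1\[C-:5](N)[C:8](C)(C)[N@@H+:2]1C`. The steps of one class all share one pattern of changing bonds between the same elements; in this step a carbon-nitrogen bond forms and a carbon-carbon double bond becomes a single bond; the members are steps that start from one molecule, taken from a public data set and computed anew. Of a structure only the changing bonds, and which of them have an atom in common, decide on membership; 10 non-hydrogen atoms is the largest member's size.

Take the reactant, an open chain that runs N2, C9, C5, C8. What sits on N2? You find a hydrogen and a methyl group, and N2 is bonded to C9. What else does C9 carry? It has a nitrogen joined to it by a double bond, and that nitrogen bears a hydrogen. C9 is also bonded to C5. C5 carries an amino group and stands in a double bond to C8, and C8 carries two methyl groups. Which pair gets the new bond? The pair is N2 and C8, two atoms with no bond between them in the reactant. N2-C8 forms, and C5-C8 drops to a single bond. At the saddle point the reacting atoms form a ring of four atoms.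

What is new in the product? It has a four-membered ring, closed by N2-C8. N2 now bears a formal positive charge. C5 now bears a formal negative charge. C8 now has four single bonds.

One level throughout, B3LYP-D3(BJ)/def2-SVP, gas phase, geometries and harmonic frequencies included; in this class one molecule passes through the saddle point; each barrier is taken from the minimum at the reactant end of the path. A barrier with zero-point energy is the electronic barrier plus the change in the energy that vibrations retain at absolute zero. A correction of -1.8 kcal/mol leads from this step's barrier of 61.6 kcal/mol in electronic energy to 59.8 kcal/mol with zero-point energy. In the 77 steps counted for this class the median correction is -2.0 kcal/mol, four in five from -2.7 kcal/mol to -1.3 kcal/mol; this step's correction lies inside that range. An estimate for a further step of the class: its electronic barrier with 2.0 kcal/mol taken off, give or take 0.7 kcal/mol; at least four counted steps in five bear that out. For this step the median correction gives 59.6 kcal/mol, the computed barrier 59.8 kcal/mol: a gap of 0.2 kcal/mol, inside the margin.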